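Student: How high is the barrier of this step, and what exactly does "the barrier" mean?

Tutor: Let us begin with the drawing: `C[C:9]1=[N+:7]([O-:1])CCC1.C1COC([C:2]#[CH:8])O1>>C[C@@:9]12CCC[N:7]1[O:1][CH:8]=[C:2]2C1OCCO1`. C9 carries a methyl group and belongs to a five-membered ring with N7. N7 bears O1, and the two atoms carry the formal plus and minus charges. On the other partner, C8 is the alkyne end with its hydrogen. C2 carries a five-membered ring with two oxygen atoms, joined through the carbon between those oxygens. In the drawing, C9-C2 and O1-C8 form, and C9-N7 drops to a single bond. C2-C8 stands as a double bond in the product.

As drawn, from left to right, this step is a 1,3-dipolar cycloaddition of a nitrone to an alkyne.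

Before any number, think about what one would expect from these structures. The forecaster judged the alkyne essentially unactivated, since the acetal group on C2 was thought to withdraw only weakly. It reasoned that the methyl group and the ring would hinder C9. It also argued that the cyclic nitrone could not adjust its geometry freely. The forecaster concluded that the alkyne would be a poorer partner than an activated alkene. It expected the step to release energy because two sigma bonds would replace two pi bonds. The forecaster reasoned that the weak nitrogen-oxygen bond and the new fused ring system would offset part of that gain.

Now for your question about meaning. A barrier compares one saddle point with a chosen zero, so one saddle point can carry several correct numbers. We need a convention first: unless something else is named, barriers are counted from the complex of the two partners and given in electronic energy, in the gas phase, at ωB97M-V/def2-TZVP//B3LYP-D3(BJ)/def2-SVP. On that footing, the climb comes to a barrier of 19.4 kcal/mol above the complex of the two partners, in electronic energy at ωB97M-V/def2-TZVP//B3LYP-D3(BJ)/def2-SVP in the gas phase. The blind forecast of 17.0 kcal/mol for the barrier in electronic energy above the complex of the two partners at ωB97M-V/def2-TZVP//B3LYP-D3(BJ)/def2-SVP in the gas phase turned out 2.4 kcal/mol too low.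

Next, let us see what the choice of level does to that number. Keeping the structures of the saddle point and of the minima on both sides as B3LYP-D3(BJ)/def2-SVP gave them, the barrier in electronic energy above the complex of the two partners in the gas phase is 16.3 kcal/mol at B3LYP-D3(BJ)/def2-SVP, 19.5 kcal/mol at B3LYP/6-31G(d), 19.5 kcal/mol at B3LYP-D3(BJ)/def2-TZVP, 19.5 kcal/mol at M06-2X/6-311+G(d,p) and 19.4 kcal/mol at ωB97M-V/def2-TZVP. Take the shifts one at a time. To begin with, with B3LYP-D3(BJ)/def2-SVP as the reference, B3LYP/6-31G(d)//B3LYP-D3(BJ)/def2-SVP gives a barrier, counted from the complex of the two partners, that is 3.2 kcal/mol higher, in electronic energy in the gas phase. Next, with B3LYP-D3(BJ)/def2-SVP as the reference, B3LYP-D3(BJ)/def2-TZVP//B3LYP-D3(BJ)/def2-SVP gives a barrier, counted from the complex of the two partners, that is 3.2 kcal/mol higher, in electronic energy in the gas phase. Finally, with B3LYP-D3(BJ)/def2-SVP as the reference, M06-2X/6-311+G(d,p)//B3LYP-D3(BJ)/def2-SVP gives a barrier, counted from the complex of the two partners, that is 3.2 kcal/mol higher, in electronic energy in the gas phase.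

Now we can follow the step to its product. The path ends with a -39.5 kcal/mol reaction energy between the minima at the two ends of the path, in electronic energy at B3LYP-D3(BJ)/def2-SVP in the gas phase. The step also delivers a -42.0 kcal/mol reaction energy between the minima at the two ends of the path, in electronic energy at ωB97M-V/def2-TZVP//B3LYP-D3(BJ)/def2-SVP in the gas phase. The blind forecast of -40.0 kcal/mol for the reaction energy in electronic energy between the minima at the two ends of the path at ωB97M-V/def2-TZVP//B3LYP-D3(BJ)/def2-SVP in the gas phase turned out 2.0 kcal/mol too high, which counts as a hit.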